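`C[C:8]1=[CH:2][CH:9]=[CH:3]C1.C[C:5]#[C:4]C#N`

How does the barrier of one cycloaddition respond when the group on C8 of the cyclopentadiene is varied over five members, and which other computed quantity changes along with it?

In the methyl member, `C[C:8]1=[CH:2][CH:9]=[CH:3]C1.C[C:5]#[C:4]C#N>>C[C@@:8]12C[C@@H:3]([CH:9]=[CH:2]1)[C:5](C)=[C:4]2C#N`, the reacting carbon C8 of the diene `C[C:8]1=[CH:2][CH:9]=[CH:3]C1` carries the methyl group, while the other diene end, C3, carries hydrogen. Between these ends stand C2 and C9, each bearing hydrogen, and a ring methylene links C8 to C3, which closes a ring of five atoms as drawn. On the alkyne `C[C:5]#[C:4]C#N`, C4 bears the cyano group and C5 bears a methyl group. C8 pairs with C4 and C3 pairs with C5, and two bonds form in the same step: C8-C4 and C3-C5. As drawn, C2-C9 rises to a double bond, C8-C2 drops to a single bond and C9-C3 drops to a single bond, while the triple bond of the alkyne ends as a double bond. At the transition state the reacting atoms form a ring of six atoms: C8, C2, C9, C3, C5 and C4. The product `C[C:5]1=[C:4](C#N)[C@@:8]2(C)[CH:2]=[CH:9][C@@H:3]1C2` is bridged: the methylene spans C8 and C3, with C2 and C9 on one two-atom bridge and C4 and C5 on the other.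

All five members share this scheme and this alkyne. The group on C8 is what differs, and the other four dienes are `N#C[C:8]1=[CH:2][CH:9]=[CH:3]C1` for cyano, `CO[C:8]1=[CH:2][CH:9]=[CH:3]C1` for methoxy, `CC[C:8]1=[CH:2][CH:9]=[CH:3]C1` for ethyl and `Cl[C:8]1=[CH:2][CH:9]=[CH:3]C1` for chloro. In every member the group stands directly on a reacting atom, and in the product that atom is a bridgehead. Grouped by the atom that joins the group to C8, methyl and ethyl attach through a saturated carbon, cyano through a carbon triple-bonded to nitrogen, methoxy through oxygen, and chloro through the chlorine atom itself. In the cyano member, C8 and C4 each carry a cyano group, and the new C8-C4 bond joins those two carbons.

The forecaster reasoned that the cyano group on the alkyne would make it electron-poor, so the barrier should depend mostly on how electron-rich the diene was. It reasoned that a donor on C8 would lower the barrier. The forecaster judged that the methoxy group would be the strongest donor of the five and small, and that it would give the lowest barrier. The forecaster expected that the weak donors methyl and ethyl would sit just above methoxy. It reasoned that ethyl would add size at C8 and gain nothing in donation, so methyl should sit slightly below ethyl. The forecaster thought that chloro would leave the diene somewhat poorer than the alkyl cases, so chloro should come next. The forecaster expected that the cyano group on C8 would withdraw strongly and give the highest barrier of the set.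

Now the energies. Unless the sentence names something else, read every energy as electronic energy at ωB97M-V/def2-TZVP on geometries from B3LYP-D3(BJ)/def2-SVP in the gas phase and every barrier as measured from the separated molecules. The blind forecast that the barriers would rise in the order the methoxy member, the methyl member, the ethyl member, the chloro member and the cyano member does not hold: in rising order of the barrier in electronic energy above the separated molecules at ωB97M-V/def2-TZVP//B3LYP-D3(BJ)/def2-SVP in the gas phase: the methoxy member, 16.6 kcal/mol, and the ethyl member, 17.2 kcal/mol, about the same; the methyl member, 19.0 kcal/mol, and the chloro member, 19.5 kcal/mol, about the same; the cyano member, 22.7 kcal/mol. Across the five members the calculation gives a range of 6.1 kcal/mol between the lowest and the highest value of the barrier in electronic energy above the separated molecules at ωB97M-V/def2-TZVP//B3LYP-D3(BJ)/def2-SVP in the gas phase in the series.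

Take the reaction energy. In rising order of the reaction energy in electronic energy between the separate, relaxed molecules of the two sides at ωB97M-V/def2-TZVP//B3LYP-D3(BJ)/def2-SVP in the gas phase: the ethyl member, -38.6 kcal/mol, and the methyl member, -38.3 kcal/mol, about the same; the chloro member, -37.2 kcal/mol; the methoxy member, -35.0 kcal/mol; the cyano member, -32.3 kcal/mol. Does the reaction energy go along with the barrier here?

Among the five members, in five of the seven pairs that differ in both, the lower barrier in electronic energy above the separated molecules at ωB97M-V/def2-TZVP//B3LYP-D3(BJ)/def2-SVP in the gas phase goes with the lower reaction energy between the separate, relaxed molecules of the two sides, in the other two with the higher: the two do not go one way together; in one further pair the barrier differs though the reaction energy does not.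

Now the geometry at the transition state. The optimised structures have 2.77 Å for C8-C4 and 1.95 Å for C3-C5 at the transition state of the methyl member, 2.51 Å for C8-C4 and 2.04 Å for C3-C5 at the transition state of the cyano member and 2.67 Å for C8-C4 and 1.97 Å for C3-C5 at the transition state of the methoxy member. The remaining two have 2.47 Å for C8-C4 and 2.08 Å for C3-C5 at the transition state of the ethyl member and 2.49 Å for C8-C4 and 2.07 Å for C3-C5 at the transition state of the chloro member. Does the C8-C4 distance at the transition state go along with the barrier?

Among the five members, in three of the six pairs that differ in both, the lower barrier in electronic energy above the separated molecules at ωB97M-V/def2-TZVP//B3LYP-D3(BJ)/def2-SVP in the gas phase goes with the shorter C8-C4 distance at the transition state, in the other three with the longer: the two do not go one way together; in two further pairs the barrier differs though that distance does not.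

And the C3-C5 distance at the transition state?

Among the five members, in three of the five pairs that differ in both, the lower barrier in electronic energy above the separated molecules at ωB97M-V/def2-TZVP//B3LYP-D3(BJ)/def2-SVP in the gas phase goes with the shorter C3-C5 distance at the transition state, in the other two with the longer: the two do not go one way together; in three further pairs the barrier differs though that distance does not.

Next come the bond orders. The bond orders are of Wiberg's kind, in the IAO basis, at B3LYP-D3(BJ)/def2-SVP. The transition state is early in all five members. The new bond at the substituted diene end is the one to take up now. In rising order of the share of its change in bond order that C8-C4 has made at the transition state: the methoxy member, 15%, and the methyl member, 16%, about the same; the chloro member, 22%, and the cyano member, 22%, and the ethyl member, 23%, about the same. At the other diene end, C3-C5 has made 49% of its change in bond order at the transition state of the methyl member and C3-C5 has made 44% of its change in bond order at the transition state of the cyano member. In the remaining members, C3-C5 has made 48% of its change in bond order at the transition state of the methoxy member, C3-C5 has made 41% of its change in bond order at the transition state of the ethyl member and C3-C5 has made 42% of its change in bond order at the transition state of the chloro member. Within a single member the two new bonds can be set side by side. At the transition state of the methyl member, C8-C4 is less advanced than C3-C5, and C3-C5 is further along than C8-C4 at the transition state of the cyano member.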